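In `C[O:5][C:8][CH2:2]c1ccccc1Cl>>C[O:5]/[CH:8]=[CH:2]/c1ccccc1Cl`, H2-C8 forms and H2-C2 breaks. The step drawn here, read from left to right, is a 1,2-shift of hydrogen in a singlet carbene.

What is the molecule on the left? Its carbene carbon is C8, drawn with two neighbours and no hydrogen: O5 on one side, C2 on the other. O5 carries a methyl group, so C8 bears a methoxy group. C2 is a saturated carbon with four neighbours: C8, H2, another hydrogen that carries no label, and a benzene ring.

What sits on that ring? The ring is six-membered and carries one substituent besides C2: a chlorine, on the ring carbon next to the one that bears C2. As drawn, no bond to the chlorine changes, no bond within the ring changes, and neither does the bond that joins C2 to the ring.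

Which atoms take part? The reacting atoms are C2 and C8, and H2 is the atom that changes partner: it leaves C2 and ends on C8. Both structures are neutral, with no formal charge on any atom.

What of the oxygen? O5-C8 is drawn as a single bond on both sides of the arrow, and O5 keeps its methyl group.

What is new on the right? C2-C8 rises to a double bond, which makes the product an enol ether. C8 now bears the former H2, and C2 is left with one hydrogen. As drawn, O5 and the ring stand trans across the new double bond.

Counted from the reactant at its lowest located minimum: electronic energies, gas phase, geometries from B3LYP-D3(BJ)/def2-SVP throughout. This step's barrier reads 19.4 kcal/mol at B3LYP-D3(BJ)/def2-SVP and 21.2 kcal/mol at ωB97M-V/def2-TZVP, a move by +1.8 kcal/mol. Among the 117 steps of its class computed alike the median move is +0.8 kcal/mol; between -0.7 kcal/mol and +2.2 kcal/mol lie eight of ten: this step lies inside that span. For a next step of this class computed alike: add the class's median to the barrier at B3LYP-D3(BJ)/def2-SVP and allow for 1.5 kcal/mol: in eight of ten or more of these steps the sum lay that near the barrier at ωB97M-V/def2-TZVP. On this step itself 19.4 kcal/mol with the median added gives 20.2 kcal/mol, 1.0 kcal/mol from the 21.2 kcal/mol at ωB97M-V/def2-TZVP: within that allowance; taken as it is, the barrier at B3LYP-D3(BJ)/def2-SVP misses that at ωB97M-V/def2-TZVP by 1.8 kcal/mol; this step is one of the 117 steps counted.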